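`CC[C:2]1=[C:6](C)[O:9][C:10](=[O:8])[C:1]1=[O:7]`

An ethyl group sits on C2 and a methyl group on C6, the two ends of the ring double bond. C1 carries O7 as a ketone. C10 is a carbonyl carbon with O8, and it is bonded to the ring oxygen O9 and to C1. The ring has five atoms. The step as drawn is `CC[C:2]1=[C:6](C)[O:9][C:10](=[O:8])[C:1]1=[O:7]>>CC[C:2]([C:6](C)=[O:9])=[C:1]=[O:7].[C-:10]#[O+:8]`.

As drawn, from left to right, this step is a loss of carbon monoxide from a furan-2,3-dione to an alpha-oxoketene.

Two bonds break: O9-C10 and C10-C1. C10 departs with O8 as carbon monoxide. O9-C6 rises to a double bond. C1-C2 rises to a double bond. C2-C6 drops to a single bond.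

What sets the height of the climb? The forecaster reasoned that the price would be the stretching of two strong single bonds, one carbon-carbon and one carbon-oxygen. It thought the gain from the ketene and from carbon monoxide would come only later. The forecaster argued that O9 would begin its carbonyl early and ease that cost.

And where does the step end? The forecaster reasoned that two single bonds would be traded for one extra pi bond in carbon monoxide and the cumulated pi system of the ketene. It expected the strong triple bond of carbon monoxide to repay much of that loss but not all. The step should end uphill on the electronic surface.

I need a yardstick before any number. The level is ωB97M-V/def2-TZVP//B3LYP-D3(BJ)/def2-SVP in the gas phase and the energies are given in electronic energy, unless something else is named; a barrier is counted from the reactant at its lowest located minimum.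

I start with the bare saddle point. The calculation finds a 31.7 kcal/mol barrier in electronic energy above the reactant at its lowest located minimum at ωB97M-V/def2-TZVP//B3LYP-D3(BJ)/def2-SVP in the gas phase.

The blind forecast of 36.0 kcal/mol for the barrier in electronic energy above the reactant at its lowest located minimum at ωB97M-V/def2-TZVP//B3LYP-D3(BJ)/def2-SVP in the gas phase came out 4.3 kcal/mol too high.

Now I walk through the kinds of energy, one at a time. Zero-point energy is my next stop. I arrive at a 28.9 kcal/mol barrier in electronic energy with zero-point energy above the reactant at its lowest located minimum at ωB97M-V/def2-TZVP//B3LYP-D3(BJ)/def2-SVP in the gas phase.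

My next number is a 29.6 kcal/mol barrier in enthalpy above the reactant at its lowest located minimum at ωB97M-V/def2-TZVP//B3LYP-D3(BJ)/def2-SVP in the gas phase.

Then free energy, and I take the harmonic form. That gives a 28.0 kcal/mol barrier in free energy (harmonic, 1 atm) above the reactant at its lowest located minimum at ωB97M-V/def2-TZVP//B3LYP-D3(BJ)/def2-SVP in the gas phase.

The treatment after Grimme gives each vibration an entropy between that of a harmonic oscillator and that of a free rotor, the softer the vibration the closer to the rotor, while zero-point energy and enthalpy stay harmonic. With it I have a 28.1 kcal/mol barrier in free energy (low modes after Grimme, 1 atm) above the reactant at its lowest located minimum at ωB97M-V/def2-TZVP//B3LYP-D3(BJ)/def2-SVP in the gas phase.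

The standard state is the last switch. The harmonic count stands at a 28.0 kcal/mol barrier in free energy (harmonic, 1 M) above the reactant at its lowest located minimum at ωB97M-V/def2-TZVP//B3LYP-D3(BJ)/def2-SVP in the gas phase. The low-mode count stands at a 28.1 kcal/mol barrier in free energy (low modes after Grimme, 1 M) above the reactant at its lowest located minimum at ωB97M-V/def2-TZVP//B3LYP-D3(BJ)/def2-SVP in the gas phase.

Next I ask where the count begins. Here I read a 31.7 kcal/mol barrier in electronic energy above the minimum at the reactant end of the path at ωB97M-V/def2-TZVP//B3LYP-D3(BJ)/def2-SVP in the gas phase.

Now I follow the step to its end. The hybrid functional alone gives a reaction energy in electronic energy between the minima at the two ends of the path at B3LYP-D3(BJ)/def2-SVP in the gas phase that comes to 22.4 kcal/mol. I then have a reaction energy in electronic energy between the minima at the two ends of the path at ωB97M-V/def2-TZVP//B3LYP-D3(BJ)/def2-SVP in the gas phase that comes to 16.1 kcal/mol. I also note a reaction energy in electronic energy between the separate, relaxed molecules of the two sides at ωB97M-V/def2-TZVP//B3LYP-D3(BJ)/def2-SVP in the gas phase that comes to 16.1 kcal/mol.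

The blind forecast of 12.0 kcal/mol for the reaction energy in electronic energy between the separate, relaxed molecules of the two sides at ωB97M-V/def2-TZVP//B3LYP-D3(BJ)/def2-SVP in the gas phase came out 4.1 kcal/mol too low.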